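Question: how high is the barrier of the step `CC(C)/[C:4]([CH:2]=[CH2:11])=[CH:3]/[CH:8]=[CH:7]\[C:9](C)=[CH2:10]>>CC(C)[C:4]1=[CH:2]/[CH2:11][CH2:10]\[C:9](C)=[CH:7]/[CH:8]=[CH:3]\1`, and which numbers can rightly be quoted for it?

The chain carries an isopropyl group on C4 and a methyl group on C9. C9 stands right next to the methylene end C10, while C2 stands between C4 and the other methylene end, C11. The bond C11-C10 forms between these two methylene ends. Walking along the chain, C11-C2 drops to a single bond, C2-C4 rises to a double bond, C4-C3 drops to a single bond, C3-C8 rises to a double bond, C8-C7 drops to a single bond, C7-C9 rises to a double bond and C9-C10 drops to a single bond. The product `C/C1=C/C=C\C(C(C)C)=C/CC1` is an eight-membered ring that keeps both alkyl groups.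

The step drawn here, read from left to right, is an 8 pi electrocyclic ring closure of an octatetraene.

The barrier is counted from the lowest conformer of the tetraene; the reactant end of the computed path is a coiled form of the chain that lies above that conformer, so a height counted from that end is smaller and is not the barrier of the reaction.

Three questions are open. How high is the saddle point? From where is its height counted? What do other levels of theory and a continuum medium make of the same geometries?

The level is ωB97M-V/def2-TZVP//B3LYP-D3(BJ)/def2-SVP in the gas phase, the energies are given in electronic energy and a barrier is counted from the reactant at its lowest located minimum, unless something else is named. For the saddle point, the calculation finds a 14.5 kcal/mol barrier above the reactant at its lowest located minimum, in electronic energy at ωB97M-V/def2-TZVP//B3LYP-D3(BJ)/def2-SVP in the gas phase.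

Now the starting point of the count. The same saddle point also carries a 6.5 kcal/mol barrier above the minimum at the reactant end of the path, in electronic energy at ωB97M-V/def2-TZVP//B3LYP-D3(BJ)/def2-SVP in the gas phase.

Next comes the level of theory, on unchanged geometries. The barrier in electronic energy above the reactant at its lowest located minimum in the gas phase, always with the saddle point and the minima on both sides as optimised at B3LYP-D3(BJ)/def2-SVP, comes to 11.2 kcal/mol at B3LYP-D3(BJ)/def2-SVP, 13.2 kcal/mol at B3LYP/6-31G(d), 10.4 kcal/mol at B3LYP-D3(BJ)/6-31G(d), 14.3 kcal/mol at M06-2X/def2-TZVP and 14.5 kcal/mol at ωB97M-V/def2-TZVP.

How far does each level move from the one that produced the geometries? With B3LYP-D3(BJ)/def2-SVP as the reference, B3LYP/6-31G(d)//B3LYP-D3(BJ)/def2-SVP gives a barrier, counted from the reactant at its lowest located minimum, that is 2.0 kcal/mol higher, in electronic energy in the gas phase. Next, with B3LYP-D3(BJ)/def2-SVP as the reference, B3LYP-D3(BJ)/6-31G(d)//B3LYP-D3(BJ)/def2-SVP moves the barrier, counted from the reactant at its lowest located minimum, by no more than 0.8 kcal/mol, in electronic energy in the gas phase: the two values count as about the same. For the remaining comparison, with B3LYP-D3(BJ)/def2-SVP as the reference, M06-2X/def2-TZVP//B3LYP-D3(BJ)/def2-SVP gives a barrier, counted from the reactant at its lowest located minimum, that is 3.1 kcal/mol higher, in electronic energy in the gas phase.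

What does a continuum medium do to the barrier? At B3LYP-D3(BJ)/def2-SVP, in electronic energy, a conductor-like polarizable continuum model of acetonitrile in place of the gas phase moves the barrier, counted from the reactant at its lowest located minimum, by 0.7 kcal/mol: the two values count as about the same. Alongside it, at B3LYP-D3(BJ)/def2-SVP, in electronic energy, the SMD (solvation model based on density) continuum model of acetonitrile in place of the gas phase moves the barrier, counted from the reactant at its lowest located minimum, by 0.4 kcal/mol: the two values count as about the same. With the other solvent, at B3LYP-D3(BJ)/def2-SVP, in electronic energy, a conductor-like polarizable continuum model of toluene in place of the gas phase moves the barrier, counted from the reactant at its lowest located minimum, by 0.4 kcal/mol: the two values count as about the same. Finally, at B3LYP-D3(BJ)/def2-SVP, in electronic energy, the SMD (solvation model based on density) continuum model of toluene in place of the gas phase moves the barrier, counted from the reactant at its lowest located minimum, by 0.0 kcal/mol: the two values count as about the same.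

Where does the step lead? The step has a reaction energy of -26.9 kcal/mol between the minima at the two ends of the path, in electronic energy at ωB97M-V/def2-TZVP//B3LYP-D3(BJ)/def2-SVP in the gas phase. The geometry's own level gives a reaction energy of -24.3 kcal/mol between the minima at the two ends of the path, in electronic energy at B3LYP-D3(BJ)/def2-SVP in the gas phase.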